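`C[CH:4](C)[S:7][S@@:8](c1cc(F)cc(F)c1)=[O:3]`

Groups first, straight off the drawing. C4 is the central carbon of an isopropyl group: it carries two methyl groups, the hydrogen H4 and S7. S7 has two neighbours, C4 and S8. S8 carries O3, drawn with a double bond, and a phenyl ring with fluorine at both meta positions, and S8 is drawn as a stereocentre. Whole step: `C[CH:4](C)[S:7][S@@:8](c1cc(F)cc(F)c1)=[O:3]>>C[C:4](C)=[S:7].Fc1cc(F)cc([S:8][OH:3])c1`. The step drawn here, read from left to right, is a syn elimination of a thiosulfinate over five centres, giving a thiocarbonyl compound and a sulfenic acid. The reactant `C[CH:4](C)[S:7][S@:8](=[O:3])c1cc(F)cc(F)c1` is one neutral molecule, and two neutral molecules come out of it. H4 is the atom that travels, from C4 to O3: C4-H4 breaks and H4-O3 forms. S7-S8 breaks in the same step, and the molecule comes apart there. C4-S7 rises to a double bond, and S8-O3 drops to a single bond. In `C[C:4](C)=[S:7]`, C4 bears the two methyl groups and the double bond to S7; in `[OH:3][S:8]c1cc(F)cc(F)c1`, S8 bears the fluorinated ring and O3, and O3 bears the former H4. Counted from the reactant at its lowest located minimum: electronic energies, gas phase, geometries from B3LYP-D3(BJ)/def2-SVP throughout. At B3LYP-D3(BJ)/def2-SVP this step's barrier is 17.0 kcal/mol, at ωB97M-V/def2-TZVP 29.7 kcal/mol: a move by +12.7 kcal/mol. Computed alike, 96 steps of its class show a median move of +10.6 kcal/mol; eight of ten are found in the span from +9.5 kcal/mol to +11.8 kcal/mol: this step lies over the upper end of that span. For a next step of this class computed alike, add the class's median to its barrier at B3LYP-D3(BJ)/def2-SVP and allow 1.2 kcal/mol either way for the barrier at ωB97M-V/def2-TZVP: among the steps counted the allowance covered eight of ten or more. With no median added, this step's two barriers, 17.0 kcal/mol and 29.7 kcal/mol, are 12.7 kcal/mol apart; after the median is added the sum, 27.6 kcal/mol, stands 2.1 kcal/mol away, outside the allowance. The 96 steps counted do not include this step.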